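Start with what is drawn: `C=C/[CH:9]=[N+:5](\C)[CH2-:1].CO[C:4]#[C:7]C>>C=C[C@H:9]1[N:5](C)[CH2:1][C:7](C)=[C:4]1OC`. C9 carries a vinyl group, C1 is a bare methylene end, and the nitrogen N5 between them carries a methyl group. On the alkyne, C4 bears the methoxy group and C7 a methyl group. C9-C4 and C1-C7 form in the same step, and a five-membered ring closes. C9-N5 drops to a single bond, and C4-C7 ends as a double bond. The second reaction, `CC/[CH:9]=[N+:5](\C)[CH2-:1].CO[C:4]#[C:7]C>>CC[C@@H:9]1[N:5](C)[CH2:1][C:7](C)=[C:4]1OC`, has an ethyl group on C9 in place of the vinyl group. That one change sits directly on an atom that gains a bond.

The forecaster expected the ethyl group to do little to the electronic structure and simply ride along. It reasoned that the vinyl group would be conjugated with the rest of the pi system through C9 and would stabilize the starting molecule. The forecaster argued that this conjugation would be largely broken at the transition state as C9 rehybridized, and that the stabilization would be lost on the way there. The forecaster concluded that the ethyl member would have the lower barrier, and it guessed the size of the gap as well.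

The setting, unless another is named: electronic energy, ωB97M-V/def2-TZVP//B3LYP-D3(BJ)/def2-SVP, the gas phase, with a barrier measured from the separated molecules. The blind forecast that the ethyl member would have the lower barrier holds: the barrier in electronic energy above the separated molecules at ωB97M-V/def2-TZVP//B3LYP-D3(BJ)/def2-SVP in the gas phase for the ethyl member, -1.0 kcal/mol, is lower than that for the vinyl member, 2.6 kcal/mol. As for the size of the gap, the blind forecast of 2.5 kcal/mol for the gap by which the ethyl member would lie below the other, both barriers taken in electronic energy above the separated molecules at ωB97M-V/def2-TZVP//B3LYP-D3(BJ)/def2-SVP in the gas phase, came out 1.1 kcal/mol too small, which counts as a hit. In the calculation, the barrier in electronic energy above the separated molecules at ωB97M-V/def2-TZVP//B3LYP-D3(BJ)/def2-SVP in the gas phase of the ethyl member lies 3.6 kcal/mol below that of the vinyl member. For comparison, the barrier in electronic energy above the separated molecules at B3LYP-D3(BJ)/def2-SVP in the gas phase for the ethyl member, -3.0 kcal/mol, is lower than that for the vinyl member, 1.2 kcal/mol.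

Bond orders are Wiberg bond orders in the IAO basis and charges are IAO charges, at B3LYP-D3(BJ)/def2-SVP. The next bond to ask about is C9-C4, at the atom that carries the group. The other new bond is C1-C7, at the methylene end. C1-C7 and C9-C4 are about equally far along at the transition state of the vinyl member. C9-C4 and C1-C7 are about equally far along at the transition state of the ethyl member. The mean share of their change in bond order that the two forming bonds have made at the transition state of the vinyl member, 19%, is larger than that at the transition state of the ethyl member, 13%. The transition state is early in both members. Turning to the alkyne, the two members are about the same in the charge on C4, the charge on C7 and the synchronicity, all at the transition state. At the end of the step, with the ring closed, the reaction energy in electronic energy between the separate, relaxed molecules of the two sides at ωB97M-V/def2-TZVP//B3LYP-D3(BJ)/def2-SVP in the gas phase for the vinyl member, -90.4 kcal/mol, is higher than that for the ethyl member, -99.9 kcal/mol.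

At the carbon with the group, the optimised structures have C9 with a charge of -0.13 e at the transition state of the vinyl member and C9 with a charge of -0.15 e at the transition state of the ethyl member. The methylene end comes next. The charge on C1 at the transition state of the vinyl member, -0.28 e, is more positive than that at the transition state of the ethyl member, -0.34 e. Does the charge on C1 go along with the barrier here?

In this pair the lower barrier in electronic energy above the separated molecules at ωB97M-V/def2-TZVP//B3LYP-D3(BJ)/def2-SVP in the gas phase goes with the more negative charge on C1 at the transition state.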